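`[H]/[N:1]=[N:7]/[CH:6](C)[CH:2]=O`

What does this step do to its atoms, and how high is its barrier?

Start with the ring in which the bonds change: at the saddle point the reacting atoms N1, N7, C6 and C2 form a ring of four atoms. The step is `[H]/[N:1]=[N:7]/[CH:6](C)[CH:2]=O>>C/[CH:6]=[N:7]/[NH:1][CH:2]=O`. The bonds that change in this step: a carbon-nitrogen bond forms, a carbon-carbon bond breaks, a carbon-nitrogen single bond becomes a double bond and a nitrogen-nitrogen double bond becomes a single bond; the members of its class, steps that start from one molecule, drawn from a public data set and recomputed here, share this pattern. For the class it counts which bonds change and which of them share an atom, nothing else in the molecule; no member has more than 10 non-hydrogen atoms.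

Now the drawing, one molecule at a time. The reactant is a single open chain of six non-hydrogen atoms. At its nitrogen end stands N1, which carries one hydrogen and a double bond to N7. N7 has a single bond to C6. C6 carries four partners: N7, a methyl group, one hydrogen and C2. C2 is the carbon of an aldehyde group, with one hydrogen and a double bond to oxygen. N1 and C2 stand at the two ends of the reacting stretch and share no bond in the reactant.

In the step, C6-C2 breaks and C2-N1 forms, and the aldehyde carbon C2, with its hydrogen and its oxygen, is now bonded to nitrogen. C6-N7 rises to a double bond, and N7-N1 drops to a single bond. In the product N1 bears a hydrogen, C2 and N7, and C6 bears the methyl group, one hydrogen and its double bond to N7.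

Measured from the minimum at the reactant end of the path, the two barriers share one level, B3LYP-D3(BJ)/def2-SVP, which also gave geometries and harmonic frequencies; the gas counts as ideal, 1 atm, 298.15 K; in this class one molecule passes through the saddle point. Zero-point energy, thermal enthalpy and entropy all change on the way up; the first two changes, and minus the temperature times the third, make the electronic barrier a free energy of activation. This step's barrier: 50.7 kcal/mol in electronic energy, 48.9 kcal/mol in free energy; the correction is -1.8 kcal/mol. Four in five of 31 counted steps of the class show a correction from -2.7 kcal/mol to -0.6 kcal/mol, median -1.6 kcal/mol; this step's correction lies inside that range. Taking 1.6 kcal/mol off the electronic barrier of each of these steps gave the one in free energy to within 1.1 kcal/mol in at least four cases in five: the margin to keep. Tried on this step: 50.7 kcal/mol with 1.6 kcal/mol taken off comes to 49.1 kcal/mol; the calculation gives 48.9 kcal/mol: 0.2 kcal/mol off, inside the margin.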